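The ring of atoms in which the bonds change is drawn in `CC(=O)[N-:1]/[N+:5](C)=[N:8]/C(F)(F)F.C[CH:2]=[CH2:9]>>CC(=O)[N:1]1[N:5](C)[N:8](C(F)(F)F)[CH2:9][C@@H:2]1C`; at the saddle point it holds five atoms, N1, N5, N8, C9 and C2, and the transition state is exo. As drawn, from left to right, this step is a 1,3-dipolar cycloaddition of an azimine to an alkene. The azimine `CC(=O)[N-:1]/[N+:5](C)=[N:8]/C(F)(F)F` is an open chain of three nitrogen atoms. Its end atom N1 carries the formal negative charge and an acetyl group; the middle atom N5 carries the formal positive charge and a methyl group; the other end atom, N8, is joined to N5 by a double bond and bears a trifluoromethyl group. The alkene `[CH2:9]=[CH:2]C` is propene, whose double bond C9-C2 links a methylene end, C9, to C2, which bears a methyl group and one hydrogen. Between the two partners, N8-C9 forms at the methylene end, and N1-C2 forms at the methyl-bearing carbon. In the same step N8-N5 drops to a single bond, and C9-C2 drops to a single bond. The product `CC(=O)[N:1]1[C@@H:2](C)[CH2:9][N:8](C(F)(F)F)[N:5]1C` is an uncharged, saturated five-membered ring of three nitrogen atoms and two carbon atoms, in which C2 is now a stereocentre and C9 is a ring methylene group bonded to N8. Measured from the separated molecules, the two barriers share one level, B3LYP-D3(BJ)/def2-SVP, which also gave geometries and harmonic frequencies; each gas counts as ideal, 1 atm, 298.15 K; in this class two molecules meet at the saddle point. The Gibbs free energy of activation is the electronic barrier plus the changes in zero-point energy and thermal enthalpy, plus the entropy term, which is minus the temperature times the change in entropy. This step's barrier: 7.9 kcal/mol in electronic energy, 23.1 kcal/mol in free energy; the correction is +15.2 kcal/mol. +14.4 kcal/mol is the entropy term by itself: where two molecules moved and turned freely, one unit does so at the saddle point, and the rest has become vibration. The class is counted over 198 steps: their median correction is +15.4 kcal/mol, and four in five of them fall between +14.1 kcal/mol and +16.4 kcal/mol; the step told here lies inside that range. The rule to carry over: electronic barrier plus 15.4 kcal/mol gives the barrier in free energy, within 1.3 kcal/mol for at least four in five counted steps. This step's own sum, 23.3 kcal/mol, misses the computed 23.1 kcal/mol by 0.2 kcal/mol: inside the margin. With the geometries unchanged, a better level, ωB97M-V/def2-TZVP, gives this step an electronic barrier of 15.7 kcal/mol.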